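The same two molecules, the azide `N#CC[N:2]=[N+:6]=[N-:7]` and the alkene `COC(=O)O[CH:4]=[C:9](C)C`, can join in two orientations, and the two paths differ in the pairing of their ends. In the azide, N2 carries the cyanomethyl group, N6 stands in the middle of the chain and N7 is the terminal nitrogen. In the alkene, C4 carries one hydrogen and the oxygen of the methyl carbonate group, while C9 carries two methyl groups. Each end of the alkene bonds to one end of the azide, N2 or N7, and two bonds form on each path. On the methyl-bearing carbon at substituted nitrogen path, `N#CC[N:2]=[N+:6]=[N-:7].COC(=O)O[CH:4]=[C:9](C)C>>COC(=O)O[C@H:4]1[N:7]=[N:6][N:2](CC#N)[C:9]1(C)C`, N2-C9 forms and N7-C4 forms. On the methyl-bearing carbon at terminal nitrogen path, `N#CC[N:2]=[N+:6]=[N-:7].COC(=O)O[CH:4]=[C:9](C)C>>COC(=O)O[C@@H:4]1[N:2](CC#N)[N:6]=[N:7][C:9]1(C)C`, the partners are exchanged: N2-C4 forms and N7-C9 forms. Either way the atoms C4, C9, N2, N6 and N7 close a ring of five atoms. In that ring C4-C9 drops to a single bond and N2-N6 drops to a single bond, while the cyanomethyl group stays on N2 and the carbonate oxygen stays on C4. The two products are isomers with different ring atoms next to N2: the carbon with the two methyl groups on the one path, the carbon with the carbonate oxygen on the other.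

How far have the new bonds come at each transition state? How high is the barrier of each path? Which of the two orientations comes out with the lower barrier, and do the products differ in energy as well?

The new bonds can be traced at the saddle points, where on each path the reacting atoms form a ring of five atoms. To read them, note that the bond orders are of Wiberg's kind, in the IAO basis, at B3LYP-D3(BJ)/def2-SVP. Take the methyl-bearing carbon at substituted nitrogen path. Which of its two new bonds is the shorter at the saddle point? N7-C4 at the transition state of the methyl-bearing carbon at substituted nitrogen path, 2.12 Å, is shorter than N2-C9, 2.21 Å. And how far has each come in bond order? N2-C9 has made 30% of its change in bond order at the transition state of the methyl-bearing carbon at substituted nitrogen path, and N7-C4 has made 37% of its change in bond order. The same questions go to the methyl-bearing carbon at terminal nitrogen path, where the pairs of atoms differ. N2-C4 at the transition state of the methyl-bearing carbon at terminal nitrogen path, 2.22 Å, is longer than N7-C9, 2.09 Å. In bond order, N2-C4 has made 28% of its change in bond order at the transition state of the methyl-bearing carbon at terminal nitrogen path, and N7-C9 has made 39% of its change in bond order.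

How high do these two saddle points stand? Here unless something else is named, barriers are counted from the separated molecules and given in electronic energy, in the gas phase, at ωB97M-V/def2-TZVP//B3LYP-D3(BJ)/def2-SVP. Between the two paths, going from the methyl-bearing carbon at substituted nitrogen path to the methyl-bearing carbon at terminal nitrogen path lowers the barrier in electronic energy above the separated molecules at ωB97M-V/def2-TZVP//B3LYP-D3(BJ)/def2-SVP in the gas phase by 5.0 kcal/mol, from 21.2 kcal/mol to 16.2 kcal/mol. With those two barriers in view, the methyl-bearing carbon at terminal nitrogen path is favoured over the methyl-bearing carbon at substituted nitrogen path, of the paths computed.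

What of the position of each saddle point along its path? The transition state is early in both paths. The two rings themselves are different molecules, and each path ends in its own product. For these products, the reaction energy in electronic energy between the separate, relaxed molecules of the two sides at ωB97M-V/def2-TZVP//B3LYP-D3(BJ)/def2-SVP in the gas phase on the methyl-bearing carbon at terminal nitrogen path, -39.6 kcal/mol, is lower than that on the methyl-bearing carbon at substituted nitrogen path, -32.9 kcal/mol. The same two saddle points can be compared once more: the barrier in electronic energy above the separated molecules at B3LYP-D3(BJ)/def2-SVP in the gas phase on the methyl-bearing carbon at terminal nitrogen path, 8.7 kcal/mol, is lower than that on the methyl-bearing carbon at substituted nitrogen path, 14.4 kcal/mol.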